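Start with what the drawing settles. The isobutyl member runs as `CC[N+:3](=[CH2:6])[C-:5](C#N)[C:4](CC(C)C)=[O:9]>>CC[N:3]1[CH2:6][O:9][C:4](CC(C)C)=[C:5]1C#N`, and the trifluoromethyl member runs as `CC[N+:3](=[CH2:6])[C-:5](C#N)[C:4](C(F)(F)F)=[O:9]>>CC[N:3]1[CH2:6][O:9][C:4](C(F)(F)F)=[C:5]1C#N`. The two differ in one group, the one on C4. C4 carries O9 and stands next to C5, the carbon with the cyano group; N3 carries an ethyl group and the methylene end C6. C6-O9 forms and closes the ring, C4-O9 drops to a single bond, C5-C4 rises to a double bond, and N3-C6 drops to a single bond. The varied group therefore stands on an atom that gains no new neighbour, directly beside O9, the atom that takes up the new bond.

What does that leave open? Does the group on C4 change the height of the barrier at all, and in which direction? Does it reach the new bond at O9, one atom away? Where does each member end up?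

The barrier has to be known first, and a number needs its terms. The level is ωB97M-V/def2-TZVP//B3LYP-D3(BJ)/def2-SVP in the gas phase, the energies are given in electronic energy and a barrier is counted from the reactant at its lowest located minimum, unless something else is named. For the swap on C4, going from the trifluoromethyl member to the isobutyl member lowers the barrier in electronic energy above the reactant at its lowest located minimum at ωB97M-V/def2-TZVP//B3LYP-D3(BJ)/def2-SVP in the gas phase by 1.6 kcal/mol, from 8.6 kcal/mol to 7.0 kcal/mol.

That is a statement about energy alone. What does the top of each barrier look like? The bond to ask about is C6-O9, the one that forms, whose O9 end is bonded to C4. How long is it at each transition state? In the optimised structures, C6-O9 at the transition state of the isobutyl member, 2.02 Å, is longer than that bond at the transition state of the trifluoromethyl member, 1.97 Å.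

Can a length be trusted on its own? A second measure is needed, and it needs a definition. By bond order is meant the Wiberg bond order in the IAO basis, at B3LYP-D3(BJ)/def2-SVP. How much of its change has C6-O9 made at each saddle point? The share of its change in bond order that C6-O9 has made at the transition state of the trifluoromethyl member, 38%, and that at the transition state of the isobutyl member, 35%, are about the same. Where, then, do the two saddle points stand on their paths? The transition state is early in both members.

That leaves the other end of the step, the product with its closed ring. What energy separates it from the reactant in each member? The calculation has it that the reaction energy in electronic energy between the reactant and the product, each at its lowest located minimum at ωB97M-V/def2-TZVP//B3LYP-D3(BJ)/def2-SVP in the gas phase for the trifluoromethyl member, -6.3 kcal/mol, is higher than that for the isobutyl member, -9.1 kcal/mol.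

A last question: what does the method behind the geometries give for the two barriers? The barrier in electronic energy above the reactant at its lowest located minimum at B3LYP-D3(BJ)/def2-SVP in the gas phase for the trifluoromethyl member, 10.2 kcal/mol, is higher than that for the isobutyl member, 8.8 kcal/mol.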